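The groups on the reacting atoms can be read straight off the drawing: `CC[C:5]#[N+:1][CH2-:2].C[N:7]=[CH2:9]>>CC[C:5]1=[N:1][CH2:2][N:7](C)[CH2:9]1`.

What does the first molecule, `[CH2-:2][N+:1]#[C:5]CC`, carry? An ethyl group sits on C5, and C5 is joined by a triple bond to N1, which bears the formal positive charge. N1 is also bonded to C2, a methylene end with two hydrogens and the formal negative charge. C5 therefore carries one carbon group, while C2 carries hydrogens alone besides its bond to N1.

What does the second molecule, `[CH2:9]=[N:7]C`, carry? A methyl group sits on N7, and N7 is joined by a double bond to C9. C9 is a methylene end with two hydrogens. Each molecule thus brings one alkyl group to the step: the ethyl group on C5 and the methyl group on N7. C2 and C9 bear hydrogens and nothing else.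

What kind of step joins these two molecules?

The step drawn here, read from left to right, is a 1,3-dipolar cycloaddition of a nitrile ylide to an imine.

Which bonds change between the labelled atoms? Two bonds form. C5-C9 forms between the carbon that bears the ethyl group and the methylene end of the imine. C2-N7 forms between the methylene end of the ylide and the nitrogen that bears the methyl group. C9-N7 drops to a single bond. The triple bond of the first molecule is drawn as a double bond in the product. C2-N1 is drawn as a single bond on both sides of the arrow.

What does the product look like as drawn? In `CC[C:5]1=[N:1][CH2:2][N:7](C)[CH2:9]1`, the atoms C5, N1, C2, N7 and C9 make up a five-membered ring. The ethyl group stays on C5 and the methyl group stays on N7. C2 and C9 are now ring methylene groups, one on each side of N7, and the drawn product carries no formal charges.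

How far have C5-C9 and C2-N7 come at the saddle point, and where does this step stand among its like?

A bond's progress is the share made of its change in Wiberg bond order from end to end of the path; the energies, electronic, in the gas phase, at B3LYP-D3(BJ)/def2-SVP, count from the complex of the two partners. 8.4 kcal/mol up to the saddle point, -58.9 kcal/mol from end to end of the path. The saddle point has C5-C9 at 2.31 Å (bond order 0.29) and C2-N7 at 2.40 Å (bond order 0.22).

There the two forming bonds have come 26% of their way on the mean; in its class, 31 steps computed alike, the median is 26% and eight of ten lie between 25% and 27%: this step lies at that median. Up to a reaction energy of -57.1 kcal/mol, their median, these steps make up the more downhill half, with saddle points at a median of 26%; the other half at 27%: within a point of each other: in this class the two halves do not part; this step is of the more downhill half. Beside two other classes computed alike, from the most downhill on, each with its median reaction energy and the median of how far the bonds have come at its saddle points: this step's own class, 31 steps: -57.1 kcal/mol, 26%; 45 steps of the kind a gas-phase addition of the O-H bond of a single water or alcohol molecule across a carbonyl oxide: -31.3 kcal/mol, 27%; 135 steps of the kind a 1,3-borotropic shift of an allylboron compound: +4.5 kcal/mol, 54%. Within one point of the median of this step's class: there lie eight of ten or more of its steps, and so much a next step of the class has to allow for. This step's reaction energy is better taken from ωB97M-V/def2-TZVP, which on the same geometries gives -65.9 kcal/mol. At ωB97M-V/def2-TZVP the median reaction energy for this step's class would be about -64 kcal/mol in place of -57.1 kcal/mol.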